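An imidazole ring and a piperazine ring share one carbon-nitrogen edge in `c1cc(F)ccc1-c1nc2[C@@H:5](C)[N:4]([CH2:6]Cn2c1Nc1ccc(F)c(c1)Cl)[C:3](=[O:1])[CH2:2]N`, and together they form the fused core. The piperazine ring holds N4, C5, C6, a further methylene and the two shared atoms. On its free carbons the imidazole ring carries a fluorophenyl ring directly and a chlorofluorophenyl ring through an amine nitrogen. C5 bears a methyl group and is bonded to the imidazole ring, while C6 is a methylene. Outside the rings, N4 carries the acyl group: C3 holds O1 by a double bond and also holds C2, a methylene that ends in a primary amine. What happens here is a turn around the carbon-nitrogen bond in a tertiary amide. On the nitrogen end of the turning bond stand the ring atoms C5 and C6, and on the carbon end stand O1 and C2. Geometries and energies stem from the neural network potential OrbMol v2. The drawing leaves several matters open. Which ring atom faces O1 before and after the turn? Where do the groups on N4 lie at the saddle point? Does N4 keep its shape there, and how long does C3-N4 become? What does the saddle point cost, and do the two minima differ in energy? Before the turn C5 stands on the side of O1, and after the turn C6 does. The torsion angles follow this exchange of places. Before the turn the torsion angle O1-C3-N4-C6 is about 170°, at the saddle point 58°, after the turn about 10°. The torsion angle O1-C3-N4-C5 reads -64° at the saddle, against about 5° before the turn and about 155° after the turn. At the transition state both groups on N4 lean toward O1, one on each face of the carbonyl plane. Only one of the two ways over the top was calculated. Attention now passes to the bonds around the turning centre. C3-N4 is 1.37 Å before the turn, 1.45 Å in the transition structure and 1.38 Å after the turn. The sum of the three bond angles at N4 reads about 330° in the transition state, against 359° before the turn and 352° after the turn. On the acyl side, C3-C2 is 1.53 Å before the turn, 1.51 Å in the transition structure and 1.53 Å after the turn, and C3-O1 goes from 1.22 Å through 1.20 Å at the transition state to 1.22 Å. OrbMol v2 was fitted to ωB97M-V with def2-TZVPD. The energy profile completes the account. Counting starts at the first minimum, with gas-phase electronic energy. The path crosses a saddle point 10.6 kcal/mol above the start and leaves a barrier of 7.7 kcal/mol for the way back. The path was traced from one starting conformer. The second minimum sits 2.9 kcal/mol above the first.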